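`[H]/N=[C:6](\[N:10]=[CH:11]/C)[NH:8]N>>[H]/N=[C:6]1\[N-:10][C@H:11](C)[N@@H+:8]1N` is the first reaction, and `C[c:2]1[n:3][o:4][c:7](=O)[o:1]1>>C[C:2]#[N+:3][O-:4].O=[C:7]=[O:1]` is the second reaction. If two barriers are set side by side in electronic energy, do they stand in the same order and at the same distance from each other once they are told as free energies?

Before any energy comes in, what has to be known is what each molecule is. Begin with the open chain `[H]/N=[C:6](\[N:10]=[CH:11]/C)[NH:8]N`. C6 is its centre and carries three nitrogen atoms. One is an unlabelled imine nitrogen with a hydrogen, joined to C6 by a double bond. Another is N10, joined to C6 by a single bond and to C11 by a double bond. C11 bears a hydrogen and a methyl group. The third nitrogen is N8, which bears a hydrogen and an amino group, so this end of the chain is a hydrazine unit. What must happen for `[H]/N=[C:6]1\[N-:10][C@H:11](C)[N@@H+:8]1N` to come out? N8-C11 forms. C11-N10 drops to a single bond. No bond breaks and no atom leaves. The product holds a four-membered ring that the reactant lacks. Its members are C6, N10, C11 and N8. What else is new at the end? N10 is drawn with a negative formal charge, N8 with a positive one, and C11 is now a stereocentre with four single bonds. The imine group on C6, the methyl group on C11 and the amino group on N8 stand at both ends of the drawing. At the transition state the reacting atoms form a ring of four atoms.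

Now the other molecule, `C[c:2]1[n:3][o:4][c:7](=O)[o:1]1`. It is a five-membered ring from the start. Going round, the ring runs O1, C2, N3, O4, C7. C2 bears a methyl group. C7 stands between the two ring oxygens, O4 and O1, and carries a further, unlabelled oxygen by a double bond. Which bonds go? O4-C7 breaks. C2-O1 breaks. With these two gone the ring is open on both sides, and two fragments are left. `C[C:2]#[N+:3][O-:4]` keeps the methyl group, C2, N3 and O4: a nitrile oxide, with C2 and N3 drawn triply bonded, a positive formal charge on N3 and a negative one on O4. `O=[C:7]=[O:1]` is carbon dioxide, made of C7, O1 and the oxygen that stood outside the ring. C7-O1 rises to a double bond. At the transition state the reacting atoms form a ring of five atoms.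

Where are the two alike, read off the drawings alone? Each starts from one neutral molecule with a methyl group on a carbon that is bonded to nitrogen, and each ends with a pair of opposite formal charges that the start did not show. Where do they part? One closes a ring and the other opens one. One molecule holds four nitrogen atoms and no oxygen, the other holds one nitrogen and three oxygens. One has hydrogens on nitrogen, while the other has hydrogens on its methyl group alone. How many molecules stand at each end, and does a hydrogen take part in the bonds that form or break? By the count of species and bonds, the second reaction turns one molecule into two, the first reaction one into one; in neither is a hydrogen among the atoms whose bonds form or break.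

What must be fixed before an energy means anything? The level is ωB97M-V/def2-TZVP on geometries from B3LYP-D3(BJ)/def2-SVP in the gas phase throughout; each barrier is counted from the minimum at the reactant end of the path. And where do the terms beyond the electronic energy come from? Temperature 298.15 K; zero-point and thermal terms from the frequencies at B3LYP-D3(BJ)/def2-SVP. From electronic energy to free energy, the first reaction's barrier in kcal/mol reads 46.4, 45.6 (zero-point energy added), 45.0 (enthalpy), 47.3 (free energy, harmonic, 1 atm), 46.6 (free energy, low modes after Grimme, 1 M). For the second reaction, in kcal/mol: 51.4 in electronic energy, 48.5 with zero-point energy, 49.2 as an enthalpy, 47.3 as a free energy (harmonic, 1 atm), 47.6 as a free energy (low modes after Grimme, 1 M).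

What does the zero-point energy do to each barrier? In the calculation, adding zero-point energy moves the second reaction's barrier by -2.9 kcal/mol and the first reaction's by -0.8 kcal/mol: the second reaction's step is the lower by 2.1 kcal/mol. And the step that leads from enthalpy onward? According to the computed thermal terms, from enthalpy to free energy (harmonic, 1 atm) the first reaction's barrier shifts by +2.3 kcal/mol and the second reaction's by -1.9 kcal/mol; 4.2 kcal/mol lies between the two steps, and the higher one is the first reaction's. Is either zero-point step unusual among reactions of its own kind? Set against its kind, the first reaction's zero-point step, -0.8 kcal/mol, lies above the last tenth of the 5,363 computed reactions in which one molecule stays one: median -2.2 kcal/mol, first and last tenth -3.9 kcal/mol and -0.9 kcal/mol. In its turn, the second reaction's zero-point step, -2.9 kcal/mol, lies between the first and the last tenth of the 1,588 computed reactions in which one molecule ends as more: median -4.2 kcal/mol, first and last tenth -6.1 kcal/mol and -2.3 kcal/mol. Does the change of standard state touch either number? Moving the standard state from 1 atm to 1 M leaves both free-energy barriers as they are: in each reaction one species goes in and one saddle point comes out. What, then, of the opening question? Over the whole way, in electronic energy the second reaction's barrier is the higher by 5.0 kcal/mol, in free energy (low modes after Grimme, 1 M) by 1.0 kcal/mol: the gap has shrunk by 4.0 kcal/mol. How common is this ordering of the zero-point steps among such pairs? For this pair, the zero-point step is the lower for the reaction whose molecule ends as more, as in 66 of 100 pairs of this kind.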